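Hydrogen member: `[CH2:4]=[N+:5]=[N-:1].c1coc(C[C:9]#[CH:7])n1>>c1coc(C[C:9]2=[CH:7][N:1]=[N:5][CH2:4]2)n1`. Ethyl member: `CC[CH:4]=[N+:5]=[N-:1].c1coc(C[C:9]#[CH:7])n1>>CC[C@@H:4]1[N:5]=[N:1][CH:7]=[C:9]1Cc1ncco1`. Taken from left to right as drawn, the one reaction is a 1,3-dipolar cycloaddition of a diazo compound to an alkyne and so is the other.

Same in both members: the alkyne on the left-hand side, with a terminal triple bond between C7 and C9, and C9 carrying a methylene link to an oxazole ring. Its partner on the left is the diazo compound, a chain of C4, N5 and N1, with a formal plus charge on N5 and a formal minus charge on N1. The right-hand side of each member is one molecule with a new ring of five atoms: C4, N5, N1, C7, C9. It has no formal charges. Two bonds are there that the left-hand side lacks: C4-C9 and N1-C7. No drawn bond is gone outright. C4-N5 drops to a single bond. C9-C7, triple on the left, is double on the right. Now the one changed group: C4 carries a hydrogen in the hydrogen member and an ethyl group at that position in the ethyl member. On both sides of the reaction, that group stands directly on C4, an atom whose bonds change. On the left, C4 is the diazo carbon; on the right, it is the ring carbon between N5 and C9.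

Either member's reaction energy is a difference between the separate, relaxed molecules of the two sides: right-hand side less left-hand side; the four numbers rest on the structures optimised in the gas phase; lower means more negative or less positive, and a lower member is named only where the two differ by more than 1.0 kcal/mol; the reaction energies compared are electronic ones, from the single level B3LYP-D3(BJ)/def2-SVP. Taken in the gas phase, the reaction energy is -56.7 kcal/mol in the hydrogen member's case and -59.4 kcal/mol in the ethyl member's; the two differ by 2.7 kcal/mol, with the ethyl member the lower. In a conductor-like polarizable continuum model of toluene, -57.1 kcal/mol is computed as the reaction energy of the hydrogen member, -59.7 kcal/mol as that of the ethyl member: the ethyl member is lower in reaction energy by 2.6 kcal/mol. The difference, the ethyl member's reaction energy less the hydrogen member's, is itself a reaction energy: that of a formal exchange, the ethyl member's reaction run forwards and the hydrogen member's run backwards. Between the gas phase and the conductor-like model of toluene the shifts in reaction energy are -0.4 kcal/mol for the hydrogen member, -0.3 kcal/mol for the ethyl member; with its sign, the difference is -2.7 kcal/mol before and -2.6 kcal/mol after the change, 0.1 kcal/mol apart. The count for this class covers 329 pairs built from 315 reactions: a pair's difference changes by a median of 0.3 kcal/mol, against 0.5 kcal/mol for a reaction energy alone, both as sizes; in eight pairs out of ten the change is 0.8 kcal/mol or less; ranking is possible in the gas phase for 261 pairs: in the conductor-like model of toluene the ranking comes out the same in 241, opposite in none, too close to call in 20; this pair was itself counted. For a pair of the class that was not counted, the difference in the gas phase is kept as the estimate in the conductor-like model of toluene, with 0.8 kcal/mol either way covering eight cases out of ten; the lower member stays the lower in 241 of 261 pairs that can be ranked; the 0.3 kcal/mol of a difference compares with 0.5 kcal/mol for a reaction energy on its own: larger, though not double; whether the continuum model is right in itself, these counts do not say. Held against that rule, this pair's difference changes by 0.1 kcal/mol, within the rule's 0.8 kcal/mol; the ethyl member stays the lower member, in the gas phase and in the conductor-like model of toluene.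

How often such an estimate holds was counted on some computed cases of the class; for further cases it may hold less often.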